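In `C[CH:1](C[C:3](C#N)=[O:4])[CH2:6][OH:7]>>C[CH:1]1C[C:3]1(C#N)[OH:4].[O:7]=[CH2:6]`, the carbonyl carbon C3 bears a cyano group and a methylene group, and that methylene links it to C1, which bears one hydrogen and a methyl group. The steps of one class all share one pattern of changing bonds between the same elements; in this step a carbon-carbon bond forms, a hydrogen-oxygen bond forms, a carbon-carbon bond breaks, a hydrogen-oxygen bond breaks, a carbon-oxygen single bond becomes a double bond and a carbon-oxygen double bond becomes a single bond; the members are steps that start from one molecule, taken from two public data sets and computed anew. The sorting looks at the changing bonds and at which of them share an atom, at nothing beyond in the molecule; the members hold up to 10 non-hydrogen atoms. The reactant is an open chain. C1 also bears C6, a methylene carbon that carries the hydroxyl group of O7 and H7, and O4 is the carbonyl oxygen on C3. Two bonds break: C1-C6 and O7-H7. Two bonds form: C1-C3, between the carbons that the methylene links, and O4-H7, which gives H7 a new partner on the carbonyl oxygen. C6-O7 rises to a double bond and C3-O4 drops to a single bond. At the saddle point the reacting atoms C1, C3, O4, H7, O7 and C6 form a ring of six atoms. The step yields two molecules. The first, `C[CH:1]1C[C:3]1([OH:4])C#N`, holds a new three-membered carbon ring of C1, C3 and the methylene, with a hydroxyl group on C3 beside the cyano group. The second is formaldehyde, `[CH2:6]=[O:7]`, built from C6 and O7. Barriers from the minimum at the reactant end of the path, in electronic energy, in the gas phase, on geometries optimised at B3LYP-D3(BJ)/def2-SVP. This step's barrier is 58.6 kcal/mol at B3LYP-D3(BJ)/def2-SVP and 63.4 kcal/mol at ωB97M-V/def2-TZVP: it moves by +4.8 kcal/mol. The class's own record, 178 steps computed alike: a median move of +4.3 kcal/mol, eight of ten from +1.9 kcal/mol to +7.0 kcal/mol: this step lies inside that span. The barrier at ωB97M-V/def2-TZVP of a next step computed alike is estimated by its barrier at B3LYP-D3(BJ)/def2-SVP with the class's median added, give or take 2.7 kcal/mol: it held in eight of ten or more of these steps. If nothing is added, this step's barrier at B3LYP-D3(BJ)/def2-SVP is 4.8 kcal/mol off the one at ωB97M-V/def2-TZVP; once the median is added the distance is 0.5 kcal/mol (the sum: 62.9 kcal/mol): within the allowance. The 178 steps counted include this step.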